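`CO[C:7]([O:8][CH2:4][C:9](OC(C)(C)C)=[CH2:1])=[S:3]`

Notes for later. Two bonds to track: S3-C1 forms and O8-C4 breaks, in `CO[C:7]([O:8][CH2:4][C:9](OC(C)(C)C)=[CH2:1])=[S:3]>>CO[C:7](=[O:8])[S:3][CH2:1][C:9](OC(C)(C)C)=[CH2:4]`. As drawn, from left to right, this step is a concerted [3,3] rearrangement of an O-allylic thiono compound to the S-allylic thiolo compound.

Reading the reactant atom by atom: C7 carries the methoxy group, S3 as a double-bonded sulfur, and O8 as a single-bonded oxygen. O8 is joined to the methylene C4, C4 is joined to C9, and C9 carries the tert-butoxy group and a double bond to the terminal methylene C1. On the product side, S3 is joined to C1, C1 is a methylene between S3 and C9, and C4 is now the terminal methylene. So the three-carbon unit C4, C9, C1 changes its point of attachment: oxygen at C4 on one side, sulfur at C1 on the other. C7 stays bonded to S3 and O8 on both sides; only the doubly bonded partner changes, S3 on the left and O8 on the right. The drawing also changes the bonds around them: C7-O8 rises to a double bond, S3-C7 drops to a single bond, C4-C9 rises to a double bond, C9-C1 drops to a single bond. The methoxy group on C7 and the tert-butoxy group on C9 stay as they are in the drawing. S3, C7, O8, C4, C9 and C1 are the reacting atoms, a ring of six atoms; the shape of that ring at the transition state is a chair.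

For the energies below, the level is B3LYP-D3(BJ)/def2-SVP in the gas phase and the energies are given in electronic energy, unless something else is named; a barrier is counted from the minimum at the reactant end of the path. Bond orders are Wiberg bond orders in the IAO basis.

The pairs to watch along the path are S3 with C1 and O8 with C4: at 1% of the stretch of the path in which the bonds change the electronic energy at B3LYP-D3(BJ)/def2-SVP in the gas phase is 15.6 kcal/mol above the minimum at the reactant end of the path, with S3-C1 at 2.84 Å (bond order 0.04), O8-C4 at 1.51 Å (0.84).

Where does the transition state lie on that stretch? The transition state comes at 36% of the stretch of the path in which the bonds change. How high is it? The climb comes out as a barrier in electronic energy above the minimum at the reactant end of the path at B3LYP-D3(BJ)/def2-SVP in the gas phase that comes to 28.1 kcal/mol. Beside it stands a barrier in electronic energy above the minimum at the reactant end of the path at ωB97M-V/def2-TZVP//B3LYP-D3(BJ)/def2-SVP in the gas phase that comes to 33.4 kcal/mol.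

Back to S3-C1 and O8-C4 at the transition state: at 36% of the stretch of the path in which the bonds change the electronic energy at B3LYP-D3(BJ)/def2-SVP in the gas phase is 28.1 kcal/mol above the minimum at the reactant end of the path, with S3-C1 at 2.61 Å (bond order 0.28), O8-C4 at 1.98 Å (0.36).

At 36% of that stretch the path is not yet at its end: the energy there lies 38.4 kcal/mol above the minimum at the product end of the path. The calculation gives a reaction energy of -10.3 kcal/mol in electronic energy between the minima at the two ends of the path at B3LYP-D3(BJ)/def2-SVP in the gas phase.

Do S3-C1 and O8-C4 change together or one after the other? Along the path S3-C1 lags behind O8-C4. Bond by bond, O8-C4 is half changed at 30% of the stretch of the path in which the bonds change, and S3-C1 is half changed at 53% of that stretch. At the transition state itself, O8-C4 is further along than S3-C1 at the transition state.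

How far have S3-C1 and O8-C4 come at the transition state? The two forming and breaking bonds have made 44% of their change in bond order at the transition state, on average: by that measure (under 40% early, over 60% late) it is central; where it lies on the way, in per cent of the stretch, is another measure. Along the path the bonds change in one stage.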